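Note to self on this four-atom exchange: keep the forecast and the calculation apart.

The forecaster could see the two structures, the bonds that change, the level, the medium and what was being asked. It could see no energy, no length, no bond order and no charge from the calculation. Partner A is `N[C:1](=[O:5])O`, which bears C1 and O5, and partner B is `N[C:7](=O)[O:8]O`, which bears C7 and O8.

Reading the drawings: C1 carries an amino group, a hydroxyl and O5 as a doubly bonded oxygen. C7 carries an amino group, a doubly bonded oxygen and O8, and O8 carries a hydroxyl. In this step C7-O8 breaks, O8-C1 forms as a new bond, C7-O5 forms as a new bond, and C1-O5 drops to a single bond. Two bonds form and one breaks. The reacting atoms C1, O5, C7 and O8 make a ring of four atoms at the transition state. The product has a tetrahedral C1 with four different groups on it, among them the hydroperoxy group.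

The forecaster reasoned that a four-center transition state should suffer from poor orbital overlap. It reasoned that O5 would be a weak nucleophile, mistakenly taking its lone pair to be spread over its neighbours, when in fact the amino and hydroxyl groups on C1 push electron density onto O5. It argued that the amino group on C7 would deactivate that carbon. It judged that O8 would be a reasonable leaving group. It expected O8 to meet an electron-rich C1 carrying amino and hydroxyl groups. It guessed one figure for the barrier from these points. The forecaster thought that turning two carbonyl groups into one carbonyl group and a tetrahedral carbon should cost energy. It concluded that the step should be uphill and that the transition state should be late. It pictured the forming bonds as fairly short at that point. The forecaster guessed C7-O5 to be close to a long single bond and O8-C1 to be somewhat longer.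

Now the calculation, starting from the geometry. The saddle point has a single imaginary frequency of 400i cm-1. Along the path the bonds change in one stage.

Take the new bond to C1 next: the optimised path has O8-C1 measuring 1.44 Å at the product end of the path, and the saddle point has O8-C1 measuring 2.10 Å at the transition state. The forecast of 1.92 Å for O8-C1 came out 0.18 Å too short.

Then the new bond to C7: the computed path has C7-O5 measuring 1.36 Å at the product end of the path, and the saddle point has C7-O5 measuring 1.51 Å at the transition state. The forecast of 1.62 Å for C7-O5 came out 0.11 Å too long, which counts as a hit.

The bond being broken comes with C7-O8 measuring 1.38 Å at the reactant end of the path and C7-O8 measuring 1.86 Å at the transition state. C7-O8 makes up 54% of the stretching of the three forming and breaking bonds in the imaginary mode. O8-C1 makes up 35% of the stretching of the three forming and breaking bonds in the imaginary mode. C7-O5 makes up 11% of the stretching of the three forming and breaking bonds in the imaginary mode.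

Next, what the saddle point costs. Energies are given in electronic energy at ωB97M-V/def2-TZVP//B3LYP-D3(BJ)/def2-SVP in the gas phase, unless something else is named, and a barrier is counted from the separated molecules. Keeping the structures of the saddle point and of the minima on both sides as B3LYP-D3(BJ)/def2-SVP gave them, the barrier in electronic energy above the separated molecules in the gas phase is 38.7 kcal/mol at B3LYP-D3(BJ)/def2-SVP, 47.6 kcal/mol at M06-2X/def2-TZVP and 45.5 kcal/mol at ωB97M-V/def2-TZVP. The blind forecast of 41.0 kcal/mol for the barrier in electronic energy above the separated molecules at ωB97M-V/def2-TZVP//B3LYP-D3(BJ)/def2-SVP in the gas phase came out 4.5 kcal/mol too low.

Then the charge moving between the two molecules. By bond order is meant the Wiberg bond order in the IAO basis, by charge the IAO charge, at B3LYP-D3(BJ)/def2-SVP. In the computed saddle point, partner A has given up 0.29 e of charge at the transition state, and partner B has taken up 0.29 e of charge at the transition state. For the oxygen leaving C7 the calculation has a charge of -0.19 e on O8 at the reactant end of the path and a charge of -0.38 e on O8 at the transition state. For the oxygen arriving at C7 it has a charge of -0.55 e on O5 at the reactant end of the path and a charge of -0.42 e on O5 at the transition state. On the frontier orbitals, the gap from the HOMO of partner B to the LUMO of partner A at B3LYP-D3(BJ)/def2-SVP, 8.9 eV, is larger than the gap from the HOMO of partner A to the LUMO of partner B at B3LYP-D3(BJ)/def2-SVP, 7.3 eV.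

Final question for these notes: how far have the bonds come at the saddle point? The structure there carries an O8-C1 bond order of 0.21 at the transition state, a C7-O5 bond order of 0.71 and a C7-O8 bond order of 0.38. O8-C1 has made 24% of its change in bond order. C7-O5 has made 70% of its change in bond order. C7-O8 has made 62% of its change in bond order. On average the three forming and breaking bonds stand at 52% of their change in bond order. The blind forecast that the transition state would be late does not hold: the transition state is central.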